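What is the barrier for this step, and how close did a forecast made from the structures alone come?

Start with what the forecaster could see: the reaction as drawn, `c1(C[N:8](CCC[CH2:7][Br:6])[C@H](COc2cccc3c2ccnc3)CO)c(Cl)cc(Cl)cc1>>C1C[N+:8](Cc2c(Cl)cc(cc2)Cl)([CH2:7]C1)[C@H](COc1c2c(ccc1)cncc2)CO.[Br-:6]`, along with the bonds that change, the level and the medium. It could see no number of the calculation.

As drawn, the step is a cyclisation in which an amine drives out bromide from its own chain.

Look at the drawing with the forecaster's eyes. N8 carries three carbon groups, and one of them is a four-carbon chain ending in C7, which bears Br6. N8-C7 forms and C7-Br6 breaks. The product is drawn as a five-membered ring cation beside a bromide anion.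

The forecaster reasoned that two neutral groups would become a cation and an anion. It thought that only the attraction within the ion pair would stabilise that charge in the gas phase. It expected a costly transition state, with much of the charge on the departing bromide. An electron-rich nitrogen and a favourable five-membered closure should lower the barrier. The hydroxyl group might also reach the departing bromide and lend weak help. The groups on the nitrogen and the short tether should resist a perfectly linear approach. The mildly electron-poor benzyl group should reduce nucleophilicity slightly. The forecaster concluded from that balance what the barrier should be.

The forecaster expected C7-Br6 to be strongly stretched at the saddle point. It reasoned that N8-C7 would be fairly short there. It thought the tether would resist close approach and keep that bond somewhat longer than in an unconstrained case.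

Now to the numbers, one at a time.

OrbMol v2 (a neural network potential) supplied coordinates and energies.

Gas-phase free energy (1 atm, 298 K, low modes after Grimme) is meant, counted from the minimum on the reactant side.

For the height of the step, the calculation arrives at a barrier of 31.4 kcal/mol, and the blind forecast of 25.0 kcal/mol for the barrier turned out 6.4 kcal/mol too low. The step also carries a reaction energy of 12.5 kcal/mol from the first minimum to the last, with the products together as an ion pair. A single starting conformer lies behind the barrier.

Next come the two bonds. GFN2-xTB gave the bond orders, of Wiberg's kind. The saddle point carries N8-C7 with a bond order of 0.35 at the saddle, beside C7-Br6 with a bond order of 0.51.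

Take the breaking bond in picture after picture. The reactant has C7-Br6 of length 1.95 Å at the path's start, and the optimised saddle point has C7-Br6 at 2.58 Å in the transition structure. The guess of 2.57 Å for C7-Br6 ended up 0.01 Å too short.

The new bond remains. The product ring has an N8-C7 distance of 1.54 Å at the product end. The saddle point, for its part, shows N8-C7 at 2.01 Å at the transition state. The guess of 2.05 Å for N8-C7 lay 0.04 Å too long. The potential imitates ωB97M-V with def2-TZVPD. The uphill reaction energy belongs to the gas phase. A polar solvent stabilises the ammonium and bromide ions, and there such a ring closure runs downhill.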